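The question is what barrier each of the two paths has when the ring `COC[C@@H:3]1[CH:2]=[CH:7][CH2:5][S:8]1(=O)=O` gives up sulfur dioxide, one path ending in the E-alkene and the other in the Z-alkene, and what sets their transition states apart.

Start with the drawing. C3 carries the methoxymethyl group and is bonded to S8 and to C2. C5 is a bare methylene end, bonded to S8 and to C7. S8 carries two oxygens, and C2 and C7 share the double bond within the ring. The ring has five members, four carbons and one sulfur.

The two paths are written `COC[C@@H:3]1[CH:2]=[CH:7][CH2:5][S:8]1(=O)=O>>COC/[CH:3]=[CH:2]/[CH:7]=[CH2:5].O=[S:8]=O` for the E-alkene and `COC[C@H:3]1[CH:2]=[CH:7][CH2:5][S:8]1(=O)=O>>COC/[CH:3]=[CH:2]\[CH:7]=[CH2:5].O=[S:8]=O` for the Z-alkene. The starting rings are drawn as mirror images, but either enantiomer can take either path. On each, C3-S8 and C5-S8 break, and S8 leaves with its two oxygens as sulfur dioxide. C3-C2 rises to a double bond, C7-C5 rises to a double bond, and C2-C7 drops to a single bond. The product is a four-carbon chain with two double bonds, and the methoxymethyl group stays on C3. The bond list is one for both paths; the fork lies in the geometry of the C3-C2 double bond of the product, E on one path and Z on the other.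

From the structures alone, a forecaster would picture the methoxymethyl group swinging outward on the way to the E-alkene and inward on the way to the Z-alkene. The forecaster reasoned that inward rotation would press the group against the hydrogens on C5 and the ring interior. Outward rotation would let it move into open space. The forecaster judged that the methoxy oxygen would offer no strong electronic bias. It thought that nothing in the structure could reward the inward path enough to overturn that penalty. The forecaster expected that the E-alkene path would have the lower barrier. The forecaster also guessed a size for the gap between the two.

The level is ωB97M-V/def2-TZVP//B3LYP-D3(BJ)/def2-SVP in the gas phase and the energies are given in electronic energy, unless something else is named; a barrier is counted from the reactant at its lowest located minimum. The blind forecast that the E-alkene path would have the lower barrier holds: the barrier in electronic energy above the reactant at its lowest located minimum at ωB97M-V/def2-TZVP//B3LYP-D3(BJ)/def2-SVP in the gas phase on the Z-alkene path, 39.3 kcal/mol, is higher than that on the E-alkene path, 33.9 kcal/mol. On the size of the separation, the blind forecast of 4.0 kcal/mol for the gap by which the E-alkene path would lie below the other, both barriers taken in electronic energy above the reactant at its lowest located minimum at ωB97M-V/def2-TZVP//B3LYP-D3(BJ)/def2-SVP in the gas phase, came out 1.4 kcal/mol too small, which counts as a hit. With both barriers in place, the E-alkene path is favoured over the Z-alkene path, of the paths computed, and the barrier in electronic energy above the reactant at its lowest located minimum at ωB97M-V/def2-TZVP//B3LYP-D3(BJ)/def2-SVP in the gas phase of the E-alkene path lies 5.4 kcal/mol below that of the Z-alkene path.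

How do the two transition states compare? The place to look is S8 and its two bonds, C3-S8 and C5-S8. Charges are IAO charges and bond orders are Wiberg bond orders in the IAO basis, at B3LYP-D3(BJ)/def2-SVP. The transition state is central in both paths. At the E-alkene transition state, C5-S8 and C3-S8 are about equally far along, and at the Z-alkene transition state, C5-S8 and C3-S8 are about equally far along. The two paths are about the same in the mean share of their change in bond order that the two breaking bonds have made, the charge on C5 and the synchronicity, all at the transition state.

The charges on the two atoms of C3-S8 come next. For the carbon that carries the methoxymethyl group, the charge on C3 at the E-alkene transition state, -0.16 e, is more positive than that at the Z-alkene transition state, -0.20 e. At the sulfur, the charge on S8 at the Z-alkene transition state, 1.49 e, is more negative than that at the E-alkene transition state, 1.52 e.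

Turning from the transition states to the products, the reaction energy in electronic energy between the separate, relaxed molecules of the two sides at ωB97M-V/def2-TZVP//B3LYP-D3(BJ)/def2-SVP in the gas phase on the E-alkene path, 17.3 kcal/mol, is lower than that on the Z-alkene path, 19.0 kcal/mol. For the method that supplied the geometries, the barrier in electronic energy above the reactant at its lowest located minimum at B3LYP-D3(BJ)/def2-SVP in the gas phase on the E-alkene path, 21.1 kcal/mol, is lower than that on the Z-alkene path, 23.6 kcal/mol.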